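`O=[C:1]=[C:7](Cl)Cl.CC(C)O[C:6]#[C:4]C(F)(F)F`

One group is all that separates these two reactions: the substituent on C6 of the triple bond is isopropoxy in one member and isopropyl in the other. The isopropoxy member runs as `O=[C:1]=[C:7](Cl)Cl.CC(C)O[C:6]#[C:4]C(F)(F)F>>CC(C)O[C:6]1=[C:4](C(F)(F)F)[C:7](Cl)(Cl)[C:1]1=O`. The isopropyl member runs as `O=[C:1]=[C:7](Cl)Cl.CC(C)[C:6]#[C:4]C(F)(F)F>>CC(C)[C:6]1=[C:4](C(F)(F)F)[C:7](Cl)(Cl)[C:1]1=O`.

Everything else is shared. The reactant `O=[C:1]=[C:7](Cl)Cl` brings C1 and C7, joined by a double bond, with the oxygen on C1 and both chlorines on C7. The triple bond brings C6 and C4, and C4 bears the trifluoromethyl group in both members. Two bonds form, C7-C4 and C1-C6. Each product holds a four-membered ring. The varied group sits directly on C6, an atom that gains a bond, and one atom away from C4, which gains the other new bond. What does this one change do to the barrier, how do the two new bonds respond, and what charges do C6 and C4 carry?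

The barrier comes first. For the energies that follow, unless something else is named, an energy here is an electronic energy at ωB97M-V/def2-TZVP on geometries from B3LYP-D3(BJ)/def2-SVP in the gas phase and a barrier is counted from the complex of the two partners. In the calculation, going from the isopropyl member to the isopropoxy member raises the barrier in electronic energy above the complex of the two partners at ωB97M-V/def2-TZVP//B3LYP-D3(BJ)/def2-SVP in the gas phase by 1.1 kcal/mol, from 26.3 kcal/mol to 27.4 kcal/mol.

Now the transition states, where charges are IAO charges and bond orders are Wiberg bond orders in the IAO basis, at B3LYP-D3(BJ)/def2-SVP. C1-C6 is the new bond at the atom that carries the group. How far has it come in each member? The calculation finds that the share of its change in bond order that C1-C6 has made at the transition state of the isopropoxy member, 45%, is smaller than that at the transition state of the isopropyl member, 53%.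

Then the other new bond, along with the atoms of the reactant that both members share. How do C7-C4, C7 and C1 compare between the two structures? In the optimised structures, the two members are about the same in the share of its change in bond order that C7-C4 has made, the charge on C7 and the charge on C1, all at the transition state.

Which of the two new bonds has come further within each member? Computed bond orders settle it for each in turn: C1-C6 is further along than C7-C4 at the transition state of the isopropyl member, and at the transition state of the isopropoxy member, C1-C6 is further along than C7-C4. As for the position along the path, the transition state is early in both members.

Where does each step end, once C1-C6 and C7-C4 have closed the ring? Among the computed minima, the reaction energy in electronic energy between the minima at the two ends of the path at ωB97M-V/def2-TZVP//B3LYP-D3(BJ)/def2-SVP in the gas phase for the isopropyl member, -50.7 kcal/mol, is higher than that for the isopropoxy member, -54.9 kcal/mol.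

Next come the charges on the two carbons of the former triple bond. C6 carries the varied group. What charge does it have in each member? From the calculation, the charge on C6 at the transition state of the isopropyl member, 0.05 e, is more negative than that at the transition state of the isopropoxy member, 0.24 e.

C4, the atom that bears the trifluoromethyl group, is the neighbour of C6. What charge does it carry? Again by calculation, the charge on C4 at the transition state of the isopropyl member, -0.02 e, is more positive than that at the transition state of the isopropoxy member, -0.13 e.

Which charge at the transition state goes along with the barrier in this pair?

In this pair the lower barrier in electronic energy above the complex of the two partners at ωB97M-V/def2-TZVP//B3LYP-D3(BJ)/def2-SVP in the gas phase goes with the less negative charge on C4 at the transition state.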